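`[NH:5]=[CH2:6].C[N:1](C=O)[CH:9]=O`

Two formyl groups and a methyl group sit on N1 in `C[N:1](C=O)[CH:9]=O`, and its partner `[NH:5]=[CH2:6]` carries hydrogens alone on its reacting atoms, two on C6 and one on N5. The reaction as drawn is `[NH:5]=[CH2:6].C[N:1](C=O)[CH:9]=O>>C[N:1](C=O)[CH2:6][NH:5][CH:9]=O`. Its class: steps of two public data sets, computed anew, in which bonds between the same elements form, break and change their order in the same pattern.

N1 bears no hydrogen, and each of its two formyl carbons carries one hydrogen and a doubly bonded oxygen. C9 is one of those formyl carbons, so what shifts is a whole formyl group; the other formyl group and the methyl group stay on N1 from left to right. C6 and N5 are joined by a double bond, and that is the one multiple bond in the imine partner. Four atoms take part, then: N1, C9, N5 and C6.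

The N1-C9 bond breaks, which takes the formyl group with C9 off N1, and C6-N5 drops to a single bond. Two bonds are new in `C[N:1](C=O)[CH2:6][NH:5][CH:9]=O`: C6-N1 and N5-C9. C6 is now a methylene carbon standing between N1 and N5, N1 carries the methyl group, the other formyl group and C6, and N5 carries one hydrogen, C6 and the formyl group with C9. The carbon-oxygen double bond of that formyl group is drawn the same on both sides, and every hydrogen stays on the atom that held it. At the saddle point N1, C9, N5 and C6 form a ring of four atoms, with N1 joined round through C9, N5 and C6.

Both barriers are electronic energies in the gas phase, counted from the separated molecules, on geometries from B3LYP-D3(BJ)/def2-SVP. This step's barrier is 50.7 kcal/mol at M06-2X/def2-TZVP and 50.4 kcal/mol at ωB97M-V/def2-TZVP: it moves by -0.3 kcal/mol. The class's own record, 106 steps computed alike: a median move of -0.8 kcal/mol, eight of ten from -1.7 kcal/mol to 0.0 kcal/mol: this step lies inside that span. The barrier at M06-2X/def2-TZVP with the class's median added came within 0.9 kcal/mol of the barrier at ωB97M-V/def2-TZVP in eight of ten or more of these steps: allow for as much on a next step of the class. For this step the sum is 49.9 kcal/mol and the barrier at ωB97M-V/def2-TZVP 50.4 kcal/mol: 0.5 kcal/mol apart, within the allowance; taken as it is, the barrier at M06-2X/def2-TZVP misses that at ωB97M-V/def2-TZVP by 0.3 kcal/mol; this step is itself among the 106 steps counted.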